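`CC(=O)OC[C:3](COC/[CH:6]=[CH:5]/[CH:1]=[CH2:7])=[CH2:8]`

Let us begin with what sits on the reacting atoms. C3 carries two methylene groups: one bears the acetate ester, and the other leads through the ether oxygen and a second methylene to C6. C7 and C8 are bare methylene ends. Here is the step as we draw it: `CC(=O)OC[C:3](COC/[CH:6]=[CH:5]/[CH:1]=[CH2:7])=[CH2:8]>>CC(=O)OC[C@@:3]12COC[C@@H:6]1[CH:5]=[CH:1][CH2:7][CH2:8]2`.

The step drawn here, read from left to right, is an intramolecular Diels-Alder reaction.

We see two bonds form, C7-C8 and C6-C3. C1-C5 rises to a double bond, while C7-C1, C5-C6 and C8-C3 each drop to a single bond. The product holds a six-membered ring fused to a five-membered ring that contains the ether oxygen. At the saddle point the ring fusion is cis.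

What should the climb cost? The forecaster reasoned that neither partner was electronically activated. The forecaster expected a barrier like that of a simple diene adding to a simple alkene. It reasoned that the intramolecular approach would lower that barrier somewhat. It thought that the short tether would raise it, and it thought that the new fully substituted carbon at C3 would raise it too. For the energy released, the forecaster reasoned that trading three pi bonds for two sigma bonds and a new pi bond should pay well. It expected the fused rings and the quaternary C3 to trim that gain.

Now we need a convention for the numbers. The level is ωB97M-V/def2-TZVP//B3LYP-D3(BJ)/def2-SVP in the gas phase and the energies are given in electronic energy, unless something else is named; a barrier is counted from the reactant at its lowest located minimum. The calculation finds a barrier of 24.8 kcal/mol in electronic energy above the reactant at its lowest located minimum at ωB97M-V/def2-TZVP//B3LYP-D3(BJ)/def2-SVP in the gas phase. The blind forecast of 26.0 kcal/mol for the barrier in electronic energy above the reactant at its lowest located minimum at ωB97M-V/def2-TZVP//B3LYP-D3(BJ)/def2-SVP in the gas phase was 1.2 kcal/mol too high, which counts as a hit.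

Let us walk through the kinds of energy, one at a time. Zero-point energy comes first, and we write down a barrier of 25.4 kcal/mol in electronic energy with zero-point energy above the reactant at its lowest located minimum at ωB97M-V/def2-TZVP//B3LYP-D3(BJ)/def2-SVP in the gas phase. The enthalpy of activation is the difference in enthalpy between the saddle point and the reactant, which puts thermal energy and the pressure-volume term on top of the zero-point energy. On the board that becomes a barrier of 24.3 kcal/mol in enthalpy above the reactant at its lowest located minimum at ωB97M-V/def2-TZVP//B3LYP-D3(BJ)/def2-SVP in the gas phase. Free energy follows, and we have a barrier of 27.2 kcal/mol in free energy (harmonic, 1 atm) above the reactant at its lowest located minimum at ωB97M-V/def2-TZVP//B3LYP-D3(BJ)/def2-SVP in the gas phase. Treating the low modes differently gives a barrier of 26.8 kcal/mol in free energy (low modes after Grimme, 1 atm) above the reactant at its lowest located minimum at ωB97M-V/def2-TZVP//B3LYP-D3(BJ)/def2-SVP in the gas phase. Changing the standard state then gives a barrier of 26.8 kcal/mol in free energy (low modes after Grimme, 1 M) above the reactant at its lowest located minimum at ωB97M-V/def2-TZVP//B3LYP-D3(BJ)/def2-SVP in the gas phase.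

Next we hold the structures and change the method. Keeping the structures of the saddle point and of the minima on both sides as B3LYP-D3(BJ)/def2-SVP gave them, the barrier in electronic energy above the reactant at its lowest located minimum in the gas phase is 20.5 kcal/mol at B3LYP-D3(BJ)/def2-SVP, 23.7 kcal/mol at M06-2X/6-311+G(d,p), 18.4 kcal/mol at PBE0-D3(BJ)/def2-SVP, 24.5 kcal/mol at ωB97X-D/def2-SVP and 24.8 kcal/mol at ωB97M-V/def2-TZVP. Each method can also be set against the one that made the geometry. In electronic energy in the gas phase, the change from B3LYP-D3(BJ)/def2-SVP to M06-2X/6-311+G(d,p)//B3LYP-D3(BJ)/def2-SVP raises the barrier, counted from the reactant at its lowest located minimum, by 3.2 kcal/mol. In electronic energy in the gas phase, the change from B3LYP-D3(BJ)/def2-SVP to PBE0-D3(BJ)/def2-SVP//B3LYP-D3(BJ)/def2-SVP lowers the barrier, counted from the reactant at its lowest located minimum, by 2.1 kcal/mol. In electronic energy in the gas phase, the change from B3LYP-D3(BJ)/def2-SVP to ωB97X-D/def2-SVP//B3LYP-D3(BJ)/def2-SVP raises the barrier, counted from the reactant at its lowest located minimum, by 3.9 kcal/mol.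

Last we switch on the continuum models. Going from the gas phase to a conductor-like polarizable continuum model of acetonitrile at B3LYP-D3(BJ)/def2-SVP, in electronic energy, moves the barrier, counted from the reactant at its lowest located minimum, by 0.0 kcal/mol, which counts as about the same, and going from the gas phase to the SMD (solvation model based on density) continuum model of acetonitrile at B3LYP-D3(BJ)/def2-SVP, in electronic energy, moves the barrier, counted from the reactant at its lowest located minimum, by 0.4 kcal/mol, which counts as about the same. We then repeat this for the second medium. Going from the gas phase to a conductor-like polarizable continuum model of toluene at B3LYP-D3(BJ)/def2-SVP, in electronic energy, moves the barrier, counted from the reactant at its lowest located minimum, by 0.0 kcal/mol, which counts as about the same, and going from the gas phase to the SMD (solvation model based on density) continuum model of toluene at B3LYP-D3(BJ)/def2-SVP, in electronic energy, moves the barrier, counted from the reactant at its lowest located minimum, by 0.4 kcal/mol, which counts as about the same.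

Where does the step lead? The path closes with a reaction energy in electronic energy between the minima at the two ends of the path at ωB97M-V/def2-TZVP//B3LYP-D3(BJ)/def2-SVP in the gas phase that comes to -44.1 kcal/mol. We also note a reaction energy in electronic energy between the separate, relaxed molecules of the two sides at ωB97M-V/def2-TZVP//B3LYP-D3(BJ)/def2-SVP in the gas phase that comes to -40.9 kcal/mol. The blind forecast of -33.0 kcal/mol for the reaction energy in electronic energy between the separate, relaxed molecules of the two sides at ωB97M-V/def2-TZVP//B3LYP-D3(BJ)/def2-SVP in the gas phase was 7.9 kcal/mol too high.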